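`Fc1c(-c2oc(C)cc2)ccc(c1)S(=O)(=O)N1[C@@H:1](CCCC1)[C:3]([N:9]1[CH2:10][C@H:8]([CH3:11])[NH:5][C@H:7]([CH3:4])[CH2:6]1)=O`

A carbonyl carbon, C3, sits on N9 and ties the ring to the piperidine carbon C1, methyl carbons C4 and C11 sit on C7 and C8, and H5 sits on N5. The molecule is drawn here: `Fc1c(-c2oc(C)cc2)ccc(c1)S(=O)(=O)N1[C@@H:1](CCCC1)[C:3]([N:9]1[CH2:10][C@H:8]([CH3:11])[NH:5][C@H:7]([CH3:4])[CH2:6]1)=O`. The atoms in motion are C6-C7-N5-C8-C10-N9, and N9 joins C6 to close the loop. Farther out, a sulfonyl group on the piperidine nitrogen leads to a fluorinated benzene ring and a methyl-bearing furan. The step is a piperazine ring leaving its chair. C4 on C7 is equatorial, H5 on N5 is equatorial and C11 on C8 is equatorial in the starting chair. Both energies and geometries are those of the neural network potential OrbMol v2.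

The forecaster judged the starting chair close to the best arrangement available, with nothing strained released by leaving it. Reaching a twist-boat meant passing through a half-chair-like region of eclipsed torsions, and the ordinary cost for a saturated carbocycle served as the reference. The flattened amide nitrogen N9 seemed to help a little, as the ring could pivot there, but its conjugation resisted twisting, the carbonyl and the ring carbon C1 crowded C6 and C10, and these effects were judged roughly to cancel. The methyls tipped the estimate a little above the ordinary value, as at least one had to swing toward a flagpole or pseudo-axial position and eclipse its neighbours across C7-N5 or N5-C8. The sulfonyl piperidine and biaryl tail were treated as remote spectators, with gas-phase contact able to shift the energy only slightly. The hydrogen on N5 was expected to invert or tilt to relieve strain, and the carbon-nitrogen bonds were considered shorter but more forgiving than carbon-carbon ones. The twist-boat end was placed above the chair by the intrinsic penalty plus a small methyl cost, partly offset by the softer nitrogen torsions.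

The calculation followed the ring out of its chair along a single path. The measure is gas-phase electronic energy, from the first minimum. The ring crosses a barrier of 11.7 kcal/mol. The barrier is that of a single initial conformer. The ring begins as a chair and finishes as a boat-like form. The step ends 7.8 kcal/mol above its start. The boat-like form then faces a barrier of 3.9 kcal/mol for the way back. The ring nitrogens and the amide link give the geometry along the path. In the chair the angle sum at N9 is about 360°, at the transition state 358°, in the boat-like form about 360°. In the chair the total of the bond angles around N5 is about 335°, at the saddle point 344°, in the boat-like form about 335°. The departure from flat about C3-N9 measures about 5° at the saddle point. The potential mimics ωB97M-V with def2-TZVPD. For the barrier the forecast was 10.8 kcal/mol, 0.9 kcal/mol too low. For end minus start the forecast was 6.2 kcal/mol, 1.6 kcal/mol too low. Other ways out of this chair, and the other chair, were not computed.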